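We begin with what hangs on the reacting atoms in `CC(C)[S:3][O:2][CH2:6][C:5]#[C:9]C(C)(C)C>>CC(C)[S@@:3](=[O:2])[C:9](C(C)(C)C)=[C:5]=[CH2:6]`: an isopropyl group on S3, O2 bridging S3 and the methylene carbon C6, and a tert-butyl group on the far alkyne carbon C9, with C5 between C6 and C9.

The step drawn here, read from left to right, is a [2,3]-sigmatropic rearrangement of a propargylic sulfenate to an allenyl sulfoxide.

Let us read the changes off the two ends of the arrow. C9-S3 forms and C6-O2 breaks, while O2 stays bonded to S3. C5-C6 rises to a double bond, O2-S3 rises to a double bond, and the triple bond C9-C5 becomes a double bond of the allene. At the transition state the reacting atoms make a ring of five.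

What should we make of this before any energy goes on the board? The forecaster reasoned that a weak sulfur-oxygen single bond and a carbon-oxygen single bond are traded for a strongly polarized sulfur-oxygen double bond and a carbon-sulfur single bond. It expected the sulfenate to lie high above its sulfoxide isomer. The forecaster thought the change from alkyne to allene should cost a little. It expected the tert-butyl group on C9 to trim the driving force only somewhat, and it concluded that the step should still run downhill. For the climb, the forecaster reasoned that the sulfur lone pair should attack the alkyne end readily. It also expected the bending of the alkyne and the tert-butyl group on C9 to add to the cost.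

Now we bring in the energies. The level is ωB97M-V/def2-TZVP//B3LYP-D3(BJ)/def2-SVP in the gas phase, the energies are given in electronic energy and a barrier is counted from the reactant at its lowest located minimum, unless something else is named.

For the climb itself, the calculation arrives at a barrier that comes to 23.0 kcal/mol above the reactant at its lowest located minimum, in electronic energy at ωB97M-V/def2-TZVP//B3LYP-D3(BJ)/def2-SVP in the gas phase.

The blind forecast of 15.0 kcal/mol for the barrier in electronic energy above the reactant at its lowest located minimum at ωB97M-V/def2-TZVP//B3LYP-D3(BJ)/def2-SVP in the gas phase came out 8.0 kcal/mol too low.

From where are we counting? The end of the path offers us a second zero, and from there we have a barrier that comes to 22.4 kcal/mol above the minimum at the reactant end of the path, in electronic energy at ωB97M-V/def2-TZVP//B3LYP-D3(BJ)/def2-SVP in the gas phase.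

Next we hold the geometries still and vary the method: keeping the structures of the saddle point and of the minima on both sides as B3LYP-D3(BJ)/def2-SVP gave them, the barrier in electronic energy above the reactant at its lowest located minimum in the gas phase is 21.7 kcal/mol at B3LYP-D3(BJ)/def2-SVP, 24.0 kcal/mol at B3LYP/6-31G(d), 23.6 kcal/mol at ωB97X-D/def2-TZVP and 23.0 kcal/mol at ωB97M-V/def2-TZVP.

We can also state the shifts one at a time. With B3LYP-D3(BJ)/def2-SVP as the reference, B3LYP/6-31G(d)//B3LYP-D3(BJ)/def2-SVP gives a barrier, counted from the reactant at its lowest located minimum, that is 2.3 kcal/mol higher, in electronic energy in the gas phase. Likewise, with B3LYP-D3(BJ)/def2-SVP as the reference, ωB97X-D/def2-TZVP//B3LYP-D3(BJ)/def2-SVP gives a barrier, counted from the reactant at its lowest located minimum, that is 1.9 kcal/mol higher, in electronic energy in the gas phase.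

The continuum models come last. For the first solvent, going from the gas phase to a conductor-like polarizable continuum model of acetonitrile at B3LYP-D3(BJ)/def2-SVP, in electronic energy, moves the barrier, counted from the reactant at its lowest located minimum, by 0.5 kcal/mol: the two values count as about the same, and going from the gas phase to the SMD (solvation model based on density) continuum model of acetonitrile at B3LYP-D3(BJ)/def2-SVP, in electronic energy, moves the barrier, counted from the reactant at its lowest located minimum, by 0.1 kcal/mol: the two values count as about the same. For the second solvent, going from the gas phase to a conductor-like polarizable continuum model of toluene at B3LYP-D3(BJ)/def2-SVP, in electronic energy, moves the barrier, counted from the reactant at its lowest located minimum, by 0.2 kcal/mol: the two values count as about the same, and going from the gas phase to the SMD (solvation model based on density) continuum model of toluene at B3LYP-D3(BJ)/def2-SVP, in electronic energy, moves the barrier, counted from the reactant at its lowest located minimum, by 0.5 kcal/mol: the two values count as about the same.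

Where does the step lead us? The path ends with a -2.3 kcal/mol reaction energy between the minima at the two ends of the path, in electronic energy at ωB97M-V/def2-TZVP//B3LYP-D3(BJ)/def2-SVP in the gas phase. The other count has a -2.3 kcal/mol reaction energy between the reactant and the product, each at its lowest located minimum, in electronic energy at ωB97M-V/def2-TZVP//B3LYP-D3(BJ)/def2-SVP in the gas phase. The geometry's own level has a 5.2 kcal/mol reaction energy between the minima at the two ends of the path, in electronic energy at B3LYP-D3(BJ)/def2-SVP in the gas phase.

The blind forecast of -20.0 kcal/mol for the reaction energy in electronic energy between the reactant and the product, each at its lowest located minimum at ωB97M-V/def2-TZVP//B3LYP-D3(BJ)/def2-SVP in the gas phase came out 17.7 kcal/mol too low.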